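The drawing: `CC(C)c1cccc[n:3]1.C[CH2:6][Cl:2]>>CC(C)c1cccc[n+:3]1[CH2:6]C.[Cl-:2]`.

The forecaster thought at once of the isopropyl group on the carbon beside N3. It reasoned that this group would stand in the way of the incoming carbon and would raise the barrier. The step drawn here, read from left to right, is a Menshutkin-type alkylation of an azine at nitrogen by an alkyl halide. Partner A is `CC(C)c1cccc[n:3]1`, which bears N3, and partner B is `C[CH2:6][Cl:2]`, which bears Cl2 and C6. I read the rest off the drawing. C6 is the methylene carbon of the ethyl group and carries Cl2. N3 bears a formal positive charge in the product. Chloride leaves as an anion. N3-C6 forms and C6-Cl2 breaks. I commit to those two bonds and look at nothing else.

Back to the forecaster. It reasoned that attack at C6 from the back would meet only mild resistance since that carbon is primary. It judged chloride a fairly poor leaving group that would keep the barrier up. The forecaster expected charge to appear along the way and the polar continuum to favour the transition state over the neutral reactants. It still reasoned that the leaving group and the neighbouring isopropyl group would outweigh that help.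

Then the lengths. The forecaster pictured the carbon-chlorine bond as stretched well beyond its equilibrium length at the saddle point. It expected the forming nitrogen-carbon bond to be still long, since the ring nitrogen should be a moderate nucleophile and the isopropyl group should push it farther out. The forecaster concluded that the transition state would be central, with the breaking bond past the midpoint of its stretch and the new bond still incomplete.

Now I test all of that, height first. Barriers are counted from the separated molecules; unless something else is named they are given in electronic energy, in a conductor-like polarizable continuum model of acetonitrile, at M06-2X/def2-TZVP//B3LYP-D3(BJ)/ma-def2-SVP (with p functions on hydrogen); the geometries were optimised in that medium too. For this reaction the calculation gives a 21.7 kcal/mol barrier in electronic energy above the separated molecules at M06-2X/def2-TZVP//B3LYP-D3(BJ)/ma-def2-SVP (with p functions on hydrogen) in a conductor-like polarizable continuum model of acetonitrile. The blind forecast of 25.5 kcal/mol for the barrier in electronic energy above the separated molecules at M06-2X/def2-TZVP//B3LYP-D3(BJ)/ma-def2-SVP (with p functions on hydrogen) in a conductor-like polarizable continuum model of acetonitrile was 3.8 kcal/mol too high. Between the two sides I note a reaction energy in electronic energy between the separate, relaxed molecules of the two sides at M06-2X/def2-TZVP//B3LYP-D3(BJ)/ma-def2-SVP (with p functions on hydrogen) in a conductor-like polarizable continuum model of acetonitrile that comes to -11.9 kcal/mol.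

Next, geometry, one bond at a time. I anchor the new bond with N3-C6 at 1.49 Å at the product end of the path. The optimised structure has N3-C6 at 2.24 Å at the transition state. The forecast of 2.10 Å for N3-C6 was 0.14 Å too short, which counts as a hit. Now the bond that breaks. Its starting point is C6-Cl2 at 1.84 Å at the reactant end of the path. The computed geometry then shows C6-Cl2 at 2.36 Å at the transition state. The forecast of 2.38 Å for C6-Cl2 was 0.02 Å too long, which counts as a hit. The line of attack is fixed by an angle N3-C6-Cl2 of 162° at the transition state.

Now the atoms and the bonds. By bond order is meant the Wiberg bond order in the IAO basis, by charge the IAO charge, at B3LYP-D3(BJ)/ma-def2-SVP (with p functions on hydrogen). For the leaving atom I set a charge of -0.20 e on Cl2 at the reactant end of the path beside a charge of -0.65 e on Cl2 at the transition state. In the same geometry, partner A has given up 0.23 e of charge at the transition state. The bonds themselves come next, with N3-C6 with a bond order of 0.29 at the transition state and C6-Cl2 with a bond order of 0.46. N3-C6 has made 31% of its change in bond order, and C6-Cl2 has made 52% of its change in bond order. The two forming and breaking bonds have made 42% of their change in bond order on average. At the transition state, N3-C6 is less advanced than C6-Cl2. Along the path the bonds change in one stage. One question remains, the look of the saddle point. The blind forecast that the transition state would be central holds: this is a central transition state.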